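The bonds to be made in `CCC[C:6]#[N+:5][S-:4].N#CC[CH:1]=[CH2:2]>>CCC[C:6]1=[N:5][S:4][C@H:1](CC#N)[CH2:2]1` are C6-C2 and S4-C1. As drawn, from left to right, this step is a 1,3-dipolar cycloaddition of a nitrile sulfide to an alkene. On the left stands the nitrile sulfide `CCC[C:6]#[N+:5][S-:4]`, a chain of the three atoms C6, N5 and S4. A triple bond joins C6 to N5, N5 carries a formal positive charge, S4 carries a formal negative charge, and a propyl group sits on C6. Beside it stands the alkene `N#CC[CH:1]=[CH2:2]`, whose double bond joins C1 to the methylene end C2. C1 bears one hydrogen and a cyanomethyl group. On the right stands one neutral molecule, `CCC[C:6]1=[N:5][S:4][C@H:1](CC#N)[CH2:2]1`, with a five-membered ring made up of C6, N5, S4, C1 and C2. The new bond C6-C2 links the nitrile carbon to the methylene end of the alkene, and the new bond S4-C1 links sulfur to the alkene carbon with the cyanomethyl group. C2-C1 drops to a single bond. C6-N5 is drawn as a double bond in the ring. The formal charges of the left side are absent from the product. C1 now has four different substituents, namely S4, C2, the cyanomethyl group and hydrogen, and its configuration is drawn as defined. One set of geometries, optimised at B3LYP-D3(BJ)/def2-SVP, serves both levels; electronic energies in the gas phase are used throughout; reaction energies are differences between the separate, relaxed molecules of the two sides. For this step the calculation gives a reaction energy of -36.6 kcal/mol at B3LYP/def2-SVP and of -45.5 kcal/mol at B3LYP-D3(BJ)/def2-SVP: the reaction energy shifts by -8.9 kcal/mol. In this class, with 792 steps counted, shifts run from -11.9 kcal/mol to -8.1 kcal/mol in eight cases of ten, with a median of -10.1 kcal/mol; this step is among those counted and lies inside that span. As to a further step of the class, take 10.1 kcal/mol off the value at B3LYP/def2-SVP, and the result estimates that step's reaction energy at B3LYP-D3(BJ)/def2-SVP, usually to within 2.0 kcal/mol, as far as that span reaches from the median; it is the shift's spread that the margin measures: how near either level comes to the true value is another matter. On this step: -36.6 kcal/mol less 10.1 kcal/mol gives -46.7 kcal/mol, against -45.5 kcal/mol at B3LYP-D3(BJ)/def2-SVP; the two values lie 1.2 kcal/mol apart, inside the margin.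

How often such an estimate holds was counted on some computed cases of the class; for further cases it may hold less often.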